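In the reaction `c1coc([C:1]2=[CH:3][CH2:11][CH2:8][CH:12]=[CH:5]2)c1.N#C/[CH:6]=[CH:2]\C#N>>c1coc(-[c:1]2[cH:5][cH:12][cH:8][cH:11][cH:3]2)c1.N#C[CH2:6][CH2:2]C#N`, the bonds to be made are H11-C6 and H8-C2, and the bonds to be broken are H11-C11 and C8-H8.

As drawn, from left to right, this step is a transfer of two hydrogens from a dihydroarene to an alkene, drawn as one step.

Which molecule gives up the two hydrogens? It is `[CH:12]1=[CH:5][C:1](c2ccco2)=[CH:3][CH2:11][CH2:8]1`, a six-membered carbon ring whose atoms run C1, C3, C11, C8, C12, C5 and back to C1. The ring is drawn with two double bonds, C1-C3 and C12-C5, and these are conjugated through the ring bond that joins C5 to C1. C11 and C8 are neighbouring ring methylene carbons. C11 bears H11 and one further hydrogen, and C8 bears H8 and one further hydrogen.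

What else sits on that ring? C1 carries a furan ring, joined through the furan carbon next to the oxygen, and C1 bears no hydrogen. C3, C5 and C12 bear one hydrogen each. None of the bonds inside the furan ring changes.

Which molecule takes the hydrogens up? It is `N#C/[CH:6]=[CH:2]\C#N`, a cis alkene with the double bond C6-C2. C6 and C2 each bear one hydrogen and one cyano group, and the cyano groups stay as drawn. H11 ends on C6 and H8 ends on C2, and C6-C2 drops to a single bond.

What becomes of the remaining ring bonds? C11-C8, C11-C3, C8-C12 and C1-C5 gain double-bond character. C12-C5 and C1-C3, drawn double in the reactant, give up double-bond character.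

What is new on the right-hand side? The six-membered ring is now a benzene ring, in `[cH:8]1[cH:12][cH:5][c:1](-c2ccco2)[cH:3][cH:11]1`, with the furan ring still on C1 and a single hydrogen on each of C11 and C8. The alkene has become the saturated chain `N#C[CH2:6][CH2:2]C#N`, in which C6 and C2 are methylene carbons, each with its cyano group.

Counted from the separated molecules; in this class two molecules meet at the saddle point; all at B3LYP-D3(BJ)/def2-SVP, geometries and harmonic frequencies too, as ideal gases at 298.15 K and 1 atm each. From electronic to Gibbs free energy a barrier adds three changes: zero-point energy, thermal enthalpy, and entropy times minus the temperature. 17.7 kcal/mol in electronic energy, 26.6 kcal/mol in free energy: a correction of +8.9 kcal/mol. Two molecules become one unit at the saddle point, so free motion turns into vibration: the entropy term alone comes to +12.2 kcal/mol. 33 reactions counted for the class: a median correction of +8.8 kcal/mol, four in five between +8.5 kcal/mol and +9.8 kcal/mol; here it lies inside that range. A margin of 1.0 kcal/mol around the electronic barrier plus 8.8 kcal/mol took in at least four in five of these reactions: keep it for a further reaction. This reaction's own sum, 26.5 kcal/mol, misses the computed 26.6 kcal/mol by 0.1 kcal/mol: inside the margin. On the same geometries the more reliable ωB97M-V/def2-TZVP gives this step an electronic barrier of 30.1 kcal/mol.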